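Which groups sit on the reacting atoms? The reaction as drawn is `CCC[C:8]#[N+:7][S-:6].c1cc([C:9]#[CH:3])co1>>CCC[c:8]1[n:7][s:6][cH:3][c:9]1-c1ccoc1`. One partner, `CCC[C:8]#[N+:7][S-:6]`, has three labelled atoms in a row: C8, N7 and S6. A propyl group sits on C8, N7 bears the formal positive charge, S6 bears the formal negative charge, and S6 carries no further group. The other partner, `[CH:3]#[C:9]c1ccoc1`, has two labelled atoms, the alkyne carbons C9 and C3. C3 bears one hydrogen, and C9 bears a furan ring, attached through a ring carbon that has no bond to the ring oxygen.

Which atoms end up bonded? The product, `CCC[c:8]1[n:7][s:6][cH:3][c:9]1-c1ccoc1`, holds a five-membered ring made of C8, N7, S6, C3 and C9. Two bonds form to close it: C8-C9 and S6-C3. No bond breaks as drawn, and every atom of both partners stands in the product. C8-N7 and C9-C3, triple bonds in the partners, are ring bonds in the product.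

Where do the groups end up? The propyl group stays on C8 and the furan ring stays on C9, so the two groups stand on neighbouring ring carbons. C3 keeps its hydrogen and is bonded to S6 and C9. N7 lies between C8 and S6 and takes on no new partner. The formal charges on N7 and S6 are absent from the drawing of the product, a neutral isothiazole. The furan ring and the propyl chain keep their own bonds unchanged.

How high is the barrier to this ring closure? Energies are electronic, at B3LYP-D3(BJ)/def2-SVP; the barrier is counted from the complex of the two partners; each number in a solvent rests on single points at the gas-phase geometries and is set against the gas phase; 0.5 kcal/mol or less counts as about the same. The calculation finds a barrier of 15.7 kcal/mol in the gas phase for the joining of the two partners. For acetonitrile, the conductor-like model raises the barrier by 1.9 kcal/mol; SMD raises it by 2.1 kcal/mol. For toluene, the conductor-like model raises the barrier by 1.0 kcal/mol; SMD raises it by 1.3 kcal/mol. Of the two solvents in the conductor-like model, acetonitrile gives the higher barrier, by 0.9 kcal/mol.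

Charges are IAO charges. The labelled atoms are C8, N7 and S6 of the one partner and the alkyne carbons C9 and C3 of the other; C8-C9 and S6-C3 form between them, and C8-N7 and C9-C3 are the bonds drawn as triple that become ring bonds. Signs aside, the labelled atoms bear about as much charge at the transition state as at the reactant end of the path. In every 100 steps computed alike whose labelled atoms bear about as much charge, signs aside, at the transition state, acetonitrile in the conductor-like model lowers the barrier in 48, raises it in 17 and leaves it about the same in 35: this step belongs to the 17 with the higher barrier; in SMD acetonitrile raises this step's barrier.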